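Start with what the drawing settles. The reaction as drawn is `c1ccc(S/[CH:4]=[CH:2]/[CH:5]=[CH2:3])cc1.FC[CH:9]=[O:1]>>FC[C@H:9]1[C@@H:4](Sc2ccccc2)[CH:2]=[CH:5][CH2:3][O:1]1`. C4, one end of the diene chain, carries the phenylthio group through sulfur, and C3, the other end, is a methylene end. C9 is the aldehyde carbon, with the fluoromethyl group on it, and O1 is its oxygen. Two bonds form, C4-C9 and C3-O1, and the new ring holds six atoms, one of them oxygen. C9-O1 drops to a single bond, C4-C2 drops to a single bond, and C5-C3 drops to a single bond, while C2-C5 rises to a double bond.

As drawn, from left to right, this step is a hetero-Diels-Alder reaction of a diene with a heterodienophile.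

At the saddle point the reacting atoms form a ring of six atoms, and the calculation has this transition state as endo.

How high is the barrier, and which number may carry that name? What has to be fixed before a figure means anything? Energies are given in electronic energy at ωB97M-V/def2-TZVP//B3LYP-D3(BJ)/def2-SVP in the gas phase and a barrier is counted from the separated molecules, unless something else is named. The calculation gives a 25.9 kcal/mol barrier in electronic energy above the separated molecules at ωB97M-V/def2-TZVP//B3LYP-D3(BJ)/def2-SVP in the gas phase.

That figure leaves vibration out. What becomes of the barrier once the nuclei vibrate? With zero-point energy included, the step has a 28.6 kcal/mol barrier in electronic energy with zero-point energy above the separated molecules at ωB97M-V/def2-TZVP//B3LYP-D3(BJ)/def2-SVP in the gas phase. And with thermal energy counted as well? The computed step then shows a 27.4 kcal/mol barrier in enthalpy above the separated molecules at ωB97M-V/def2-TZVP//B3LYP-D3(BJ)/def2-SVP in the gas phase.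

The activation quantity that enters a rate is the difference between the saddle point and the separated molecules in their standard state at a stated temperature, with entropy counted. The same saddle point now shows a 43.0 kcal/mol barrier in free energy (harmonic, 1 atm) above the separated molecules at ωB97M-V/def2-TZVP//B3LYP-D3(BJ)/def2-SVP in the gas phase. Can the low modes be left as they stand? Their other treatment brings a 43.2 kcal/mol barrier in free energy (low modes after Grimme, 1 atm) above the separated molecules at ωB97M-V/def2-TZVP//B3LYP-D3(BJ)/def2-SVP in the gas phase.

What remains to be asked about is the standard state, in a step where two molecules become one. One figure for the molar choice is a 41.1 kcal/mol barrier in free energy (harmonic, 1 M) above the separated molecules at ωB97M-V/def2-TZVP//B3LYP-D3(BJ)/def2-SVP in the gas phase. Its companion is a 41.3 kcal/mol barrier in free energy (low modes after Grimme, 1 M) above the separated molecules at ωB97M-V/def2-TZVP//B3LYP-D3(BJ)/def2-SVP in the gas phase.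

Where does the step lead? The step ends with a -15.7 kcal/mol reaction energy in electronic energy between the minima at the two ends of the path at B3LYP-D3(BJ)/def2-SVP in the gas phase. The same two minima have a -18.0 kcal/mol reaction energy in electronic energy between the minima at the two ends of the path at ωB97M-V/def2-TZVP//B3LYP-D3(BJ)/def2-SVP in the gas phase.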